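`CC(=O)[N-:9]/[N+:7](C)=[N:5]/C(F)(F)F.FC(F)[C:8]#[CH:2]>>CC(=O)[N:9]1[N:7](C)[N:5](C(F)(F)F)[CH:2]=[C:8]1C(F)F`

`CC(=O)[N-:9]/[N+:7](C)=[N:5]/C(F)(F)F.Cl[C:8]#[CH:2]>>CC(=O)[N:9]1[N:7](C)[N:5](C(F)(F)F)[CH:2]=[C:8]1Cl`

Read from left to right, both reactions drawn here are of one class: each is a 1,3-dipolar cycloaddition of an azimine to an alkyne.

What stays the same in both: the azimine, an open chain of three nitrogens. N9 carries the acetyl group and the formal negative charge, N7 in the middle carries a methyl group and the formal positive charge, and N5 carries a trifluoromethyl group and is double-bonded to N7. The alkyne is terminal in both: C2 holds the hydrogen and is triple-bonded to C8. The bond changes are shared too. N5-C2 forms at one end of the azimine and N9-C8 at the other, so two new bonds join the two molecules. N5-N7 drops to a single bond. C2-C8 is a double bond in the product. As drawn, no bond breaks outright, and the formal charges on N9 and N7 are gone in the product.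

The one change is the group on C8: a difluoromethyl group in the difluoromethyl member, a chlorine atom in the chloro member. C8 is itself a reacting atom, so the varied group sits directly on an atom of the new bond N9-C8. C2 keeps its hydrogen. Each product is a neutral five-membered ring of N9, N7, N5, C2 and C8, with the acetyl group on N9, the methyl group on N7, the trifluoromethyl group on N5 and the varied group still on C8.

The geometries come from B3LYP-D3(BJ)/def2-SVP for both levels; electronic energy and the gas phase apply to every barrier here; the zero of both barriers is the separated molecules; at 1.0 kcal/mol or less a gap counts as too close to call.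

The difluoromethyl member comes to a barrier of 12.1 kcal/mol at B3LYP/def2-SVP, the chloro member to one of 18.0 kcal/mol; the difluoromethyl member's is the lower by 5.9 kcal/mol.

At B3LYP-D3(BJ)/def2-SVP one finds a barrier of 3.6 kcal/mol for the difluoromethyl member and of 9.9 kcal/mol for the chloro member: the difluoromethyl member has the lower barrier, by 6.3 kcal/mol.

Going from B3LYP/def2-SVP to B3LYP-D3(BJ)/def2-SVP, the barrier of the difluoromethyl member moves by -8.5 kcal/mol, that of the chloro member by -8.1 kcal/mol; taken as the chloro member's barrier less the difluoromethyl member's, the gap is +5.9 kcal/mol at B3LYP/def2-SVP and +6.3 kcal/mol at B3LYP-D3(BJ)/def2-SVP, a move of 0.4 kcal/mol.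

With 354 pairs of 297 reactions of this class counted, by size, the median move is 8.6 kcal/mol for a barrier and 0.4 kcal/mol for a gap, and eight gaps of ten move by 0.8 kcal/mol or less; of the 214 pairs with a called gap at B3LYP/def2-SVP the order is the same at B3LYP-D3(BJ)/def2-SVP for 196, the other way round for 2 and too close to call for 16; this pair is among those counted.

With a further pair of the class in view, take the gap at B3LYP/def2-SVP as the estimate of the gap at B3LYP-D3(BJ)/def2-SVP, usually to within 0.8 kcal/mol; a barrier by itself moves by 8.6 kcal/mol in the median, at least twice as far as a gap (0.4 kcal/mol); how true either level is lies outside these numbers.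

Here the gap moves by 0.4 kcal/mol, which is within the allowance of 0.8 kcal/mol; the order of the two holds, with the difluoromethyl member the lower at B3LYP/def2-SVP as at B3LYP-D3(BJ)/def2-SVP.

How often such an estimate holds was counted on some computed cases of the class; for further cases it may hold less often.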